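Let us put the cyclobutyl member on the board, `N#C[C:4]1=[C:11](C#N)[C@H:10]2[CH:9]=[C:8](C3CCC3)[C@@H:5]1[CH2:2][CH2:3]2`, and start at the two bridgeheads. C5 holds one hydrogen and is bonded to C2, C4 and C8; C10 holds one hydrogen and is bonded to C3, C9 and C11. C4 and C11 are the two ends of a double bond, and each carries a cyano group. C8 and C9 are the ends of the other double bond: C9 carries a hydrogen, and C8 carries the group that changes from member to member. That group sits right next to C5. C2 and C3 form a saturated two-carbon bridge between the bridgeheads.

The whole step, for this member, is `N#C[C:11]1=[C:4](C#N)[C@H:5]2[CH2:2][CH2:3][C@@H:10]1[CH:9]=[C:8]2C1CCC1>>N#C[c:11]1[c:4](C#N)[cH:5][c:8](C2CCC2)[cH:9][cH:10]1.[CH2:2]=[CH2:3]`. All five members share it. C5-C2 and C10-C3 break, C3-C2 rises to a double bond, and ethylene leaves. What stays behind is a benzene ring with cyano groups on C4 and C11 and the varied group on C8, para to C11.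

Now the groups, as drawn. Cyclobutyl is a saturated ring, bonded to C8 through one of its ring carbons. The other four are aryl rings. The 2-pyridyl member, `N#CC1=C(C#N)[C@H]2C=C(c3ccccn3)[C@@H]1CC2`, and the 3-pyridyl member, `N#CC1=C(C#N)[C@@H]2C=C(c3cccnc3)[C@H]1CC2`, each hold one ring nitrogen, one bond from the attachment carbon in the former and two bonds from it in the latter. The phenyl member, `N#CC1=C(C#N)[C@H]2C=C(c3ccccc3)[C@@H]1CC2`, and the pentafluorophenyl member, `N#CC1=C(C#N)[C@@H]2C=C(c3c(F)c(F)c(F)c(F)c3F)[C@H]1CC2`, have all-carbon rings, and the second bears fluorine on all five free ring positions.

What might each group do to the barrier? From the structures alone, the forecaster reasoned that the group would conjugate with an isolated alkene in the reactant and with a developing, electron-poor ring at the transition state. It reasoned that an aryl group able to lie coplanar and feed electrons into that ring would help the most. The forecaster expected that phenyl would have the lowest barrier, since it thought phenyl the most electron-rich of the aryl groups. The forecaster judged that 2-pyridyl would come just above phenyl, and it argued that the ortho nitrogen would ease coplanarity in a somewhat electron-poor ring. The forecaster thought that 3-pyridyl would be slightly higher again, with a similar ring and no such advantage. The forecaster expected that pentafluorophenyl would be the highest of the aryl groups, and it reasoned that the ortho fluorines would twist the ring out of the plane. The forecaster judged that cyclobutyl would come last, since it reasoned that a saturated group would have no pi system to share in the delocalization.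

We need energies now. Unless something else is named, an energy here is an electronic energy at ωB97M-V/def2-TZVP on geometries from B3LYP-D3(BJ)/def2-SVP in the gas phase, and a barrier is counted from the reactant at its lowest located minimum.

On to the climb itself. The blind forecast that the barriers would rise in the order the phenyl member, the 2-pyridyl member, the 3-pyridyl member, the pentafluorophenyl member and the cyclobutyl member stays open: the calculation does not settle it: in rising order of the barrier in electronic energy above the reactant at its lowest located minimum at ωB97M-V/def2-TZVP//B3LYP-D3(BJ)/def2-SVP in the gas phase: the 2-pyridyl member, 36.3 kcal/mol, and the phenyl member, 36.6 kcal/mol, and the 3-pyridyl member, 36.7 kcal/mol, and the pentafluorophenyl member, 36.9 kcal/mol, and the cyclobutyl member, 37.1 kcal/mol, about the same. Across the five members the calculation finds a range of 0.8 kcal/mol between the lowest and the highest value of the barrier in electronic energy above the reactant at its lowest located minimum at ωB97M-V/def2-TZVP//B3LYP-D3(BJ)/def2-SVP in the gas phase in the series.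

Does a second quantity shift from member to member? We take the energy of the whole step next. We write a reaction energy of 7.0 kcal/mol in electronic energy between the separate, relaxed molecules of the two sides at ωB97M-V/def2-TZVP//B3LYP-D3(BJ)/def2-SVP in the gas phase for the cyclobutyl member on the board. Beside it goes a reaction energy of 7.8 kcal/mol in electronic energy between the separate, relaxed molecules of the two sides at ωB97M-V/def2-TZVP//B3LYP-D3(BJ)/def2-SVP in the gas phase for the 2-pyridyl member. Then comes a reaction energy of 7.1 kcal/mol in electronic energy between the separate, relaxed molecules of the two sides at ωB97M-V/def2-TZVP//B3LYP-D3(BJ)/def2-SVP in the gas phase for the 3-pyridyl member. The next entry is a reaction energy of 6.6 kcal/mol in electronic energy between the separate, relaxed molecules of the two sides at ωB97M-V/def2-TZVP//B3LYP-D3(BJ)/def2-SVP in the gas phase for the phenyl member. Our board also needs a reaction energy of 8.3 kcal/mol in electronic energy between the separate, relaxed molecules of the two sides at ωB97M-V/def2-TZVP//B3LYP-D3(BJ)/def2-SVP in the gas phase for the pentafluorophenyl member.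

Now the saddle point. Bond orders are Wiberg bond orders in the IAO basis, at B3LYP-D3(BJ)/def2-SVP. The transition state is central in all five members.

We go through the two breaking bonds member by member. C5-C2 at the transition state of the cyclobutyl member, 2.11 Å, and C10-C3, 2.13 Å, are about the same. On the bond-order scale, C5-C2 has covered 52% of the way to its product bond order at the transition state of the cyclobutyl member, and C10-C3 has covered 53% of the way to its product bond order. C10-C3 and C5-C2 are about equally far along at the transition state of the cyclobutyl member.

Next on the board, C10-C3 at the transition state of the 2-pyridyl member, 2.16 Å, is longer than C5-C2, 2.08 Å. In bond-order terms, C5-C2 has covered 51% of the way to its product bond order at the transition state of the 2-pyridyl member, and C10-C3 has covered 55% of the way to its product bond order.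

Moving to the 3-pyridyl ring, we read 2.10 Å for C5-C2 and 2.13 Å for C10-C3 at the transition state of the 3-pyridyl member. At the transition state of the 3-pyridyl member, C10-C3 and C5-C2 are about equally far along.

The optimised phenyl structure has 2.10 Å for C5-C2 and 2.13 Å for C10-C3 at the transition state of the phenyl member. C10-C3 and C5-C2 are about equally far along at the transition state of the phenyl member.

That leaves the fluorinated ring. C10-C3 at the transition state of the pentafluorophenyl member, 2.14 Å, is longer than C5-C2, 2.10 Å. By bond order, C5-C2 has covered 51% of the way to its product bond order at the transition state of the pentafluorophenyl member, and C10-C3 has covered 54% of the way to its product bond order. C10-C3 and C5-C2 are about equally far along at the transition state of the pentafluorophenyl member.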